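For the step `O=c1o[cH:4][cH:7][c:1](-c2ccccc2)[cH:3]1.FC(F)(F)[C:9]#[CH:5]>>O=C1O[C@@H:4]2[CH:7]=[C:1](c3ccccc3)[C@H:3]1[C:9](C(F)(F)F)=[CH:5]2`, which bonds have to be made, which change their order, and how far does its barrier depend on the kind of calculation?

As drawn, from left to right, this step is a Diels-Alder reaction of a 2-pyrone with an alkyne.

Two bonds have to be made, C3-C9 and C4-C5, and no bond breaks as drawn; four further bonds change their order. The pyrone is a six-membered ring of five carbons and one oxygen, with a carbonyl carbon next to the ring oxygen. Going round from the carbonyl carbon, the ring runs through C3, C1, C7 and C4 back to the ring oxygen, with double bonds drawn at C3-C1 and C7-C4 and a single bond at C1-C7. C3 carries a hydrogen and is bonded to the carbonyl carbon. C4 carries a hydrogen and is bonded to the ring oxygen. C7 carries a hydrogen, and C1 carries the phenyl group. The alkyne has C9 and C5 joined by a triple bond: C9 carries the trifluoromethyl group and C5 a hydrogen. C9 joins C3, and C5 joins C4. C3-C1 drops to a single bond, C7-C4 drops to a single bond, and C1-C7 rises to a double bond, while C9-C5 passes from a triple to a double bond. The product is a bicyclic lactone: C3 and C4 are now bridgeheads, each bearing a hydrogen, and three bridges link them: the carbonyl carbon with the ring oxygen, the new C1-C7 double bond with its phenyl group on C1, and the C9-C5 double bond with its trifluoromethyl group on C9.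

On geometries from B3LYP-D3(BJ)/def2-SVP throughout: electronic energies in the gas phase, with barriers from the separated molecules. At B3LYP/def2-SVP this step's barrier is 24.3 kcal/mol, at B3LYP-D3(BJ)/def2-SVP 15.1 kcal/mol: a move by -9.2 kcal/mol. The class's own record, 77 steps computed alike: a median move of -10.0 kcal/mol, eight of ten from -11.0 kcal/mol to -8.9 kcal/mol: this step lies inside that span. The barrier at B3LYP/def2-SVP with the class's median added came within 1.1 kcal/mol of the barrier at B3LYP-D3(BJ)/def2-SVP in eight of ten or more of these steps: allow for as much on a next step of the class. For this step the sum is 14.3 kcal/mol and the barrier at B3LYP-D3(BJ)/def2-SVP 15.1 kcal/mol: 0.8 kcal/mol apart, within the allowance; with nothing added the two barriers lie 9.2 kcal/mol apart; this step is one of the 77 steps counted.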